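`[Pd+:2](<-[OH:1][B-:3](O)(O)[c:4]1cccs1)([c:5]1cn2c(nc(c2)-c2ccc(cc2)N(C)C)c(c1)C#N)<-[P:6](c1ccccc1)(c1ccccc1)c1ccccc1`

The fused imidazopyridine ring, with its nitrile and its dimethylaminophenyl group, sits on palladium through C5 on both sides of the step, and O1 stays bonded to both palladium and boron. The step reads `[Pd+:2](<-[OH:1][B-:3](O)(O)[c:4]1cccs1)([c:5]1cn2c(nc(c2)-c2ccc(cc2)N(C)C)c(c1)C#N)<-[P:6](c1ccccc1)(c1ccccc1)c1ccccc1>>[Pd:2](<-[OH:1][B:3](O)O)([c:5]1cc(C#N)c2nc(-c3ccc(N(C)C)cc3)cn2c1)(<-[P:6](c1ccccc1)(c1ccccc1)c1ccccc1)[c:4]1sccc1`. The step is a transmetalation from boron to palladium. The group that travels is the thiophene ring, attached through C4, the carbon next to its sulfur. Pd2-C4 forms and C4-B3 breaks. Both geometries and energies were produced by the neural network potential OrbMol v2. Pd2 carries triphenylphosphine through P6, and O1 gives both electrons of its bond to the metal, as P6 does. This is one step of the cycle, from a complex treated as already formed. On the starting side boron carries the thiophene ring and three oxygens, with a formal negative charge on boron and a formal positive charge on palladium. On the final side boron holds its three oxygens alone, as boric acid attached to palladium through O1.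

Does the travelling carbon already reach the metal before the step begins? At the start C4 is bound to B3 and already reaches the fourth site on Pd2. How far does C4 move toward palladium? Pd2-C4 goes from 2.30 Å through 2.13 Å at the saddle to 2.03 Å. How far has it left boron by the top of the path? C4-B3 is 1.65 Å at the start and 1.97 Å at the saddle point. Which atoms face each other around the metal? At the saddle point the four atoms on Pd2 pair off, C4 across from P6 and O1 across from C5. At the transition state the angle P6-Pd2-C4 is 177°, at the end 174°. Pd2-C5 stays at 1.98 Å throughout. What happens to the shape at boron? The total of the angles between the oxygens at B3 is 332° at the start, 341° at the transition state and 360° at the end. The potential was built to copy ωB97M-V in def2-TZVPD. How does the bridge between the two atoms change? The angle Pd2-C4-B3 runs from 88° at the start to 79° at the saddle. Gas-phase electronic energy is meant, counted from the first minimum. The path to the saddle point crosses a 9.5 kcal/mol barrier. The path started from one initial conformer. The step ends 3.7 kcal/mol below its start, with a return barrier of 13.2 kcal/mol.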